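`c1cc[n:2]c(C2OCCO2)c1.[CH2:7]1[O:8][O:4]1`

Notes on the pyridine and the dioxirane. The left partner is a pyridine, a six-membered ring with one nitrogen, and that nitrogen is N2. The ring carbon on one side of N2 carries a substituent; the ring carbon on the other side carries hydrogen. The substituent is a five-membered ring with two oxygens, attached through the carbon that stands between those two oxygens. It stays intact on both sides of the arrow, as drawn. The other partner is a three-membered ring with two oxygens and one carbon. Its atoms are O8, O4 and C7, and C7 is a methylene carbon, bearing two hydrogens. The oxygens O8 and O4 are bonded to each other and both to C7.

The step as drawn: `c1cc[n:2]c(C2OCCO2)c1.[CH2:7]1[O:8][O:4]1>>c1cc[n+:2]([O-:8])c(C2OCCO2)c1.[CH2:7]=[O:4]`. As drawn, from left to right, this step is an oxidation of a pyridine at nitrogen to its N-oxide by a dioxirane.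

Reading the two sides against each other, N2-O8 forms, O8-O4 breaks and O8-C7 breaks. O8 ends up on N2, with a formal minus charge on O8 and a formal plus charge on N2. What remains of the three-membered ring is C7 and O4, and O4-C7 rises to a double bond in `C=O`. So one oxygen atom travels from the three-membered ring to the nitrogen, and all three bonds that form or break meet at O8. The atom to watch along the path is O8.

Two conventions for the numbers. Unless something else is named, barriers are counted from the complex of the two partners and given in electronic energy, in the gas phase, at B3LYP-D3(BJ)/def2-SVP. By bond order is meant the Wiberg bond order in the IAO basis, by charge the IAO charge.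

Now the three bonds around O8, by their labels: N2-O8, O8-O4, O8-C7. 27% of the way along the stretch of the path in which the bonds change, the electronic energy at B3LYP-D3(BJ)/def2-SVP in the gas phase lies 12.3 kcal/mol above the complex of the two partners; N2-O8 measures 1.96 Å (bond order 0.31), O8-O4 measures 1.78 Å (0.63), O8-C7 measures 1.39 Å (0.92).

How high is the barrier? The calculation finds a barrier that comes to 13.8 kcal/mol in electronic energy above the complex of the two partners at B3LYP-D3(BJ)/def2-SVP in the gas phase. Beside it stands a barrier that comes to 23.9 kcal/mol in electronic energy above the complex of the two partners at ωB97M-V/def2-TZVP//B3LYP-D3(BJ)/def2-SVP in the gas phase.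

And where on the path does the transition state lie? The transition state lies at 40% of the stretch of the path in which the bonds change. Early or late is judged here by the bond orders: on average the three forming and breaking bonds have come 35% of their way at the transition state (early under 40%, late over 60%), which makes it early; the place on the way, in per cent of the stretch, is a second measure.

O8 has two bonds to lose, O8-O4 and O8-C7. Do these two change together or one after the other? Along the path O8-O4 changes before O8-C7. The path has a single stage.

Then the bonds around O8 once more: N2-O8, O8-O4, O8-C7. 99% of the way along the stretch of the path in which the bonds change, the electronic energy at B3LYP-D3(BJ)/def2-SVP in the gas phase lies 28.3 kcal/mol below the complex of the two partners; N2-O8 measures 1.27 Å (bond order 1.24), O8-O4 measures 2.59 Å (0.04), O8-C7 measures 2.16 Å (0.13). From the point at 99% of that stretch the energy has 5.7 kcal/mol yet to fall to the minimum at the product end of the path. For the step as drawn, the calculation gives a reaction energy that comes to -34.0 kcal/mol in electronic energy between the minima at the two ends of the path at B3LYP-D3(BJ)/def2-SVP in the gas phase. B3LYP-D3(BJ)/def2-SVP puts this step's reaction energy too low: on the same geometries ωB97M-V/def2-TZVP gives -26.9 kcal/mol.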